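Question: in the step below, which bonds change between which labelled atoms, and what does the calculation give for its barrier? The groups at the reacting atoms can be read off the drawing: `[F:9][C:7][F:2].CC(C)(c1cc(F)cc(F)c1)[C:8]#[CH:1]>>CC(C)(c1cc(F)cc(F)c1)[C:8]1=[CH:1][C@:7]1([F:9])[F:2]`. As drawn, from left to right, this step is an addition of a singlet carbene to an alkyne (a cyclopropene forms).

The carbene `[F:9][C:7][F:2]` is one carbon, C7, that carries two fluorine atoms, F9 and F2, and no other substituent. The alkyne `[CH:1]#[C:8]C(C)(C)c1cc(F)cc(F)c1` has its triple bond between C1 and C8. C1 is the terminal carbon and bears one hydrogen. C8 bears a carbon with two methyl groups, and that same carbon also bears a phenyl ring with a fluorine atom at each of its two meta positions. The phenyl ring and the two methyl groups stand one carbon away from C8, and no heteroatom is attached to C1 or C8.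

Two bonds form, C7-C1 and C7-C8, and both of them start from C7. A three-membered ring of C7, C1 and C8 closes in the product `CC(C)([C:8]1=[CH:1][C:7]1([F:9])[F:2])c1cc(F)cc(F)c1`. C1-C8, drawn as a triple bond in the alkyne, is drawn as a double bond in that ring. In the product, C7 has four single bonds, two to fluorine and two to ring carbons. No atom leaves: the product holds every atom of the carbene and of the alkyne.

The geometries are those optimised in the gas phase, and a solvent model enters by single-point energies on them; each barrier stands above the separated molecules; every barrier here is an electronic energy at B3LYP-D3(BJ)/def2-SVP. In a conductor-like polarizable continuum model of acetonitrile this step's barrier is 7.0 kcal/mol; in the SMD (solvation model based on density) continuum model of acetonitrile it is 4.8 kcal/mol: the change of model shifts the barrier by -2.2 kcal/mol. With 95 steps of this class counted, the shift of the barrier has -1.9 kcal/mol as its median and -2.2 kcal/mol to -1.3 kcal/mol as the span of eight in ten; this step belongs to those counted and lies at the lower edge of that span. When a further step of the class is taken up, the estimate of the barrier in the SMD model of acetonitrile is the value in the conductor-like model of acetonitrile less 1.9 kcal/mol, plus or minus 0.6 kcal/mol (so far does the span reach from its median); that margin is on the change of model alone. This step's barrier by the rule is 7.0 kcal/mol less 1.9 kcal/mol, which is 5.1 kcal/mol, while the SMD model of acetonitrile gives 4.8 kcal/mol, so that 0.3 kcal/mol lies between the two, inside the margin; had nothing been taken off, 2.2 kcal/mol would lie between the two.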